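`C[c:6]1[n:5][c:7](O)[nH][c:3]1N`

The new bond of this step closes a ring of three atoms at the saddle point, made up of C3, C7 and the nitrogen that bears a hydrogen and merely joins the two carbons. The reactant `C[c:6]1[n:5][c:7](O)[nH][c:3]1N` is a five-membered ring. In it C6 carries a methyl group, C7 a hydroxyl group and C3 an amino group; N5 links C6 to C7, and the ring nitrogen with its hydrogen links C7 to C3. The product `C[C:6]1=[N:5][C:7]2(O)N[C:3]12N` keeps all of these links and has one in addition. The bond C7-C3 forms across the ring, so the five-membered ring is divided into a three-membered and a four-membered ring that share this new bond. Both C3 and C7 end with four single bonds each. The only double bond drawn in the product lies between C6 and N5.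

The saddle point and the minima on both sides of it were optimised at B3LYP-D3(BJ)/def2-SVP, and every other level enters as a single point on those geometries. Two questions are open. How high is the climb to the saddle point? By how much does that number move when the level changes?

An energy convention is needed at this point: unless something else is named, an energy here is an electronic energy at B3LYP-D3(BJ)/def2-SVP in the gas phase, and a barrier is counted from the minimum at the reactant end of the path. For the climb, the calculation gives a barrier of 89.8 kcal/mol in electronic energy above the minimum at the reactant end of the path at B3LYP-D3(BJ)/def2-SVP in the gas phase. The bicyclic minimum is reached with a reaction energy of 78.2 kcal/mol in electronic energy between the minima at the two ends of the path at B3LYP-D3(BJ)/def2-SVP in the gas phase.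

The nearest variant in name is the same functional and basis set with the dispersion term left out, for which the calculation gives a barrier of 89.8 kcal/mol in electronic energy above the minimum at the reactant end of the path at B3LYP/def2-SVP//B3LYP-D3(BJ)/def2-SVP in the gas phase. As for that term itself, at B3LYP-D3(BJ)/def2-SVP, in electronic energy, the D3(BJ) dispersion term moves the barrier, counted from the minimum at the reactant end of the path, by 0.0 kcal/mol, which counts as about the same.

The next functional comes with the triple-zeta basis set, and the calculation gives a barrier of 85.8 kcal/mol in electronic energy above the minimum at the reactant end of the path at M06-2X/def2-TZVP//B3LYP-D3(BJ)/def2-SVP in the gas phase. Against the geometry's own level, going from B3LYP-D3(BJ)/def2-SVP to M06-2X/def2-TZVP//B3LYP-D3(BJ)/def2-SVP, in electronic energy in the gas phase, lowers the barrier, counted from the minimum at the reactant end of the path, by 4.0 kcal/mol. The reaction energy is available there as well, and the calculation gives a reaction energy of 73.8 kcal/mol in electronic energy between the minima at the two ends of the path at M06-2X/def2-TZVP//B3LYP-D3(BJ)/def2-SVP in the gas phase.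

The third functional uses the same triple-zeta basis set, and here the calculation gives a barrier of 85.0 kcal/mol in electronic energy above the minimum at the reactant end of the path at ωB97M-V/def2-TZVP//B3LYP-D3(BJ)/def2-SVP in the gas phase. The product minimum follows with a reaction energy of 72.0 kcal/mol in electronic energy between the minima at the two ends of the path at ωB97M-V/def2-TZVP//B3LYP-D3(BJ)/def2-SVP in the gas phase. For the barrier, going from B3LYP-D3(BJ)/def2-SVP to ωB97M-V/def2-TZVP//B3LYP-D3(BJ)/def2-SVP, in electronic energy in the gas phase, lowers the barrier, counted from the minimum at the reactant end of the path, by 4.7 kcal/mol.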